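The 4-acetylphenyl member: `CC(=O)c1ccc([C@@H:4]2[CH2:7][C:2](C(F)(F)F)=[N:1]2)cc1>>CC(=O)c1ccc(/[CH:4]=[N:1]/[C:2](C(F)(F)F)=[CH2:7])cc1`

The propanoyl member: `CCC(=O)[C@H:4]1[CH2:7][C:2](C(F)(F)F)=[N:1]1>>CCC(=O)/[CH:4]=[N:1]/[C:2](C(F)(F)F)=[CH2:7]`

The two reactions drawn here belong to one class: read from left to right, each is a four-electron ring opening of a 1-azetine.

Same core in both reactants: a four-membered ring with one nitrogen and three carbons. Going round it, the atoms are N1, C2, C7 and C4. N1 and C2 share the ring's double bond, C2 carries the trifluoromethyl group, C7 is a methylene carbon between C2 and C4, and C4 holds one hydrogen and is bonded to N1 and C7. Each reaction starts from one molecule and ends as one molecule. The bond that breaks is C7-C4, which opens the ring, and no bond forms between atoms that were apart. As drawn, N1-C4 rises to a double bond, C7-C2 rises to a double bond, and C2-N1 drops to a single bond.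

The one group changed from member to member stands on C4, itself a reacting atom: the end of the broken C7-C4 bond and of the new double bond to N1. In the 4-acetylphenyl member, C4 is bonded to a benzene ring that has an acetyl group in the para position. In the propanoyl member, C4 is bonded directly to a ketone carbonyl carbon, which has an ethyl group as its other substituent.

Each product is an open chain: the double bonds N1-C4 and C7-C2 are joined through the single bond C2-N1, with a methylene end at C7, the trifluoromethyl group on C2 and the member's own group on C4.

The two barriers have the same kind of zero: the reactant at its lowest located minimum; both levels use one set of geometries, optimised at B3LYP-D3(BJ)/def2-SVP; two barriers that lie 1.0 kcal/mol or less apart count as too close to call; all barriers here are electronic energies in the gas phase.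

The barriers at B3LYP-D3(BJ)/def2-SVP are 26.2 kcal/mol for the 4-acetylphenyl member and 31.7 kcal/mol for the propanoyl member; between the two lies a gap of 5.5 kcal/mol, the 4-acetylphenyl member being the lower.

At B3LYP-D3(BJ)/def2-TZVP one finds a barrier of 25.1 kcal/mol for the 4-acetylphenyl member and of 30.6 kcal/mol for the propanoyl member; the 4-acetylphenyl member's is the lower by 5.5 kcal/mol.

Going from B3LYP-D3(BJ)/def2-SVP to B3LYP-D3(BJ)/def2-TZVP, the barrier of the 4-acetylphenyl member moves by -1.1 kcal/mol, that of the propanoyl member by -1.1 kcal/mol; the gap, the propanoyl member's barrier less the 4-acetylphenyl member's, stays at +5.5 kcal/mol: unchanged to the tenth.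

With 399 pairs of 336 reactions of this class counted, a gap moves by 0.3 kcal/mol in the median where a barrier moves by 1.3 kcal/mol (sizes alone), and by 1.0 kcal/mol or less in eight pairs of ten; counted over the 266 pairs whose gap is called at B3LYP-D3(BJ)/def2-SVP: the same order at B3LYP-D3(BJ)/def2-TZVP in 243, the other order in none, too close to call in 23; the count takes in this pair too.

When a further pair of the class is taken up, the estimate of the gap at B3LYP-D3(BJ)/def2-TZVP is the gap at B3LYP-D3(BJ)/def2-SVP, to within 1.0 kcal/mol in eight cases of ten; a single barrier is another matter: its median move, 1.3 kcal/mol, is at least twice the gap's, 0.3 kcal/mol; these numbers are on the change of level alone, not on how true either level is.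

Here the gap moves by 0.0 kcal/mol, which is within the allowance of 1.0 kcal/mol; and the order stands: the lower barrier is the 4-acetylphenyl member's at B3LYP-D3(BJ)/def2-SVP and at B3LYP-D3(BJ)/def2-TZVP.

How often such an estimate holds was counted on some computed cases of the class; for further cases it may hold less often.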